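The bonds to be made in `CC(=O)[N-:6]/[N+:9](C)=[N:4]/C.COC[CH:1]=[CH2:2]>>COC[C@@H:1]1[N:6](C(C)=O)[N:9](C)[N:4](C)[CH2:2]1` are N4-C2 and N6-C1. None is broken outright: N4-N9 drops to a single bond, and C2-C1 drops to a single bond. The step drawn here, read from left to right, is a 1,3-dipolar cycloaddition of an azimine to an alkene. The azimine `C/[N:4]=[N+:9](\C)[N-:6]C(C)=O` is an open chain of three nitrogen atoms, N6, N9 and N4, with N9 in the middle. N6 is the chain end that bears an acetyl group, bonded through its carbonyl carbon, and it carries the negative formal charge. N9 carries the positive formal charge and a methyl group. N4, the other chain end, bears a methyl group and is joined to N9 by the double bond of the chain. N6 and N9 are joined by a bond drawn single on both sides of the arrow. The alkene `[CH2:2]=[CH:1]COC` is a terminal one: C2 is a methylene end with two hydrogens, and C1 bears one hydrogen and a methoxymethyl group. The pairing as drawn joins N4 to the methylene end C2, and N6, the acetyl-bearing end, to C1, the substituted carbon. At the transition state, which is exo, the reacting atoms N4, N9, N6, C1 and C2 form a ring of five atoms. The product is a saturated ring of three adjacent nitrogens and two carbons, closed by the new bonds N4-C2 and N6-C1, and it carries no formal charges. C1 is now a stereocentre that bears the methoxymethyl group and one hydrogen. Electronic energies in the gas phase, barriers from the separated molecules; both levels on geometries from B3LYP-D3(BJ)/def2-SVP. The barrier of this step: 14.1 kcal/mol at M06-2X/def2-TZVP; 13.5 kcal/mol at ωB97M-V/def2-TZVP; the move, -0.6 kcal/mol. Its class, 162 steps computed alike, has a median of -0.6 kcal/mol for that change, with eight of ten from -1.4 kcal/mol to +0.2 kcal/mol: this step lies inside that span. A next step of this class computed alike: its barrier at M06-2X/def2-TZVP plus the class's median, give or take 0.8 kcal/mol, is what to expect at ωB97M-V/def2-TZVP: it held in eight of ten or more of these steps. For this step too the sum came within the allowance: 13.5 kcal/mol, 0.0 kcal/mol from its barrier at ωB97M-V/def2-TZVP; with nothing added the two barriers lie 0.6 kcal/mol apart; this step is one of the 162 steps counted.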